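Reaction as drawn: `C[BH-:1](C)/[O+:9]=[CH:7]/Cc1cccc(F)c1>>C[B:1](C)[O:9][CH2:7]Cc1cccc(F)c1`. B1 carries two methyl groups and H1, and it has a formal negative charge. O9 stands between B1 and C7, has a formal positive charge and is drawn double-bonded to C7. C7 carries one hydrogen of its own and a methylene group, and that methylene group joins a benzene ring with a fluorine meta to the point of attachment. The reactant is one molecule: dimethylborane held on the oxygen of an aldehyde, with C7 as the aldehyde carbon. H1 sits on B1, and B1 is linked to C7 through O9. In the step, H1 moves from boron to carbon: B1-H1 breaks and H1-C7 forms, and C7-O9 drops to a single bond. What is new in the product is the carbon-hydrogen bond at C7, which now bears two hydrogens and has become a methylene carbon; O9 has two single bonds, and B1 bears two methyl groups and O9. Neither B1 nor O9 has a formal charge any more. This reaction's class has a card (the numbers of one class's reactions, counted together), which rests on 44 reactions of our own computing; each is, as drawn, a hydride shift from boron to carbon in the Lewis adduct of a borane and a carbonyl compound; they all start from the adduct of an aldehyde whose formyl group stands on a CH2 group, and borane or dimethylborane, and have their barrier counted from that adduct, not from the free reactants. At ωB97M-V/def2-TZVP//B3LYP-D3(BJ)/def2-SVP in the gas phase, all energies are electronic; a barrier counts from the minimum at the reactant end of the path. With 12.6 kcal/mol as their median, eight of ten of the card's barriers fall between 9.7 kcal/mol and 14.0 kcal/mol. With each member left out in turn, the median of the others misses its barrier by 1.6 kcal/mol on the mean and comes within two kcal/mol for 73% of them. Without this reaction in the count the card's median, its estimate, is 12.6 kcal/mol. This reaction's calculated barrier is 9.7 kcal/mol. The range of eight in ten of the card's barriers has this one at its lower edge, within 0.1 kcal/mol of that end. The estimate came out 2.9 kcal/mol too high, a miss larger than the card's mean error of 1.6 kcal/mol. At the saddle point, H1-C7 measures 1.92 Å to 2.12 Å in eight of ten of the card's reactions, 2.05 Å by the card's estimate and 1.92 Å in the calculation; B1-H1 measures 1.24 Å to 1.26 Å in eight of ten of the card's reactions, 1.25 Å by the card's estimate and 1.25 Å in the calculation.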